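Both reactions of this pair start from the carbonyl oxide `C=[O+][O-]` and a monosubstituted alkene. In `[CH2:8]=[O+:6][O-:2].CN(C)C(=O)[CH:5]=[CH2:3]>>CN(C)C(=O)[C@H:5]1[O:2][O:6][CH2:8][CH2:3]1` the alkene carbon C5 bears a dimethylcarbamoyl group, and in `[CH2:8]=[O+:6][O-:2].c1cc([CH:5]=[CH2:3])ccn1>>c1cc([C@H:5]2[O:2][O:6][CH2:8][CH2:3]2)ccn1` the same carbon bears a 4-pyridyl group. C3 is the unsubstituted methylene end of both alkenes. Two bonds form: C8-C3 joins the carbon of the carbonyl oxide to the methylene end, and O2-C5 joins its terminal oxygen to the substituted carbon. C3-C5 drops to a single bond, and C8-O6 drops to a single bond as well. Both products, `CN(C)C(=O)[C@@H:5]1[CH2:3][CH2:8][O:6][O:2]1` and `c1cc([C@@H:5]2[CH2:3][CH2:8][O:6][O:2]2)ccn1`, are five-membered cyclic peroxides. The group that varies stands directly on C5, an atom that gains a bond, and C3 is the neighbour of that atom.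

From these structures the forecaster pictured partial radical or cationic character on C5 at the transition state. It reasoned that the group on C5 would decide how cheap that character would be. The forecaster thought the flat 4-pyridyl ring would spread that character over its atoms very effectively. The forecaster judged the dimethylcarbamoyl group a weaker partner for C5, since the nitrogen lone pair would push electron density back into the carbonyl. It expected the amide to twist out of conjugation and give up some of its stabilization. The forecaster concluded that the 4-pyridyl member would have the lower barrier by a real margin.

What follows is electronic energy at ωB97M-V/def2-TZVP on geometries from B3LYP-D3(BJ)/def2-SVP in the gas phase wherever nothing else is named, with each barrier counted from the separated molecules. The blind forecast that the 4-pyridyl member would have the lower barrier does not hold: the barrier in electronic energy above the separated molecules at ωB97M-V/def2-TZVP//B3LYP-D3(BJ)/def2-SVP in the gas phase for the 4-pyridyl member, -3.6 kcal/mol, is higher than that for the dimethylcarbamoyl member, -7.4 kcal/mol. On the size of the gap, the blind forecast of 1.5 kcal/mol for the gap by which the 4-pyridyl member would lie below the other, both barriers taken in electronic energy above the separated molecules at ωB97M-V/def2-TZVP//B3LYP-D3(BJ)/def2-SVP in the gas phase, came out 5.3 kcal/mol too large. In the calculation, the barrier in electronic energy above the separated molecules at ωB97M-V/def2-TZVP//B3LYP-D3(BJ)/def2-SVP in the gas phase of the 4-pyridyl member lies 3.8 kcal/mol above that of the dimethylcarbamoyl member.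

What do the two transition states look like? The bond orders are of Wiberg's kind, in the IAO basis and the charges are IAO charges, at B3LYP-D3(BJ)/def2-SVP. The dimethylcarbamoyl member passes through an endo transition state, with its amide carbonyl group s-cis to the reacting C3-C5 double bond, and the 4-pyridyl member through an endo one. The transition state is early in both members. The atom that carries the changed group is the first to ask about. At that carbon, the charge on C5 at the transition state of the dimethylcarbamoyl member, -0.13 e, is more negative than that at the transition state of the 4-pyridyl member, -0.08 e. Next comes the methylene end, where the charge on C3 at the transition state of the 4-pyridyl member, -0.31 e, is more negative than that at the transition state of the dimethylcarbamoyl member, -0.28 e. Turning to the two forming bonds and to the atoms of the carbonyl oxide, the two members are about the same in the mean share of their change in bond order that the two forming bonds have made, the charge on C8, the charge on O2 and the synchronicity, all at the transition state.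

Where does each step end? The reaction energy in electronic energy between the separate, relaxed molecules of the two sides at ωB97M-V/def2-TZVP//B3LYP-D3(BJ)/def2-SVP in the gas phase for the dimethylcarbamoyl member, -72.0 kcal/mol, is lower than that for the 4-pyridyl member, -70.4 kcal/mol. A last look goes to the barriers on the energies of the geometry calculation itself. The barrier in electronic energy above the separated molecules at B3LYP-D3(BJ)/def2-SVP in the gas phase for the dimethylcarbamoyl member, -10.1 kcal/mol, is lower than that for the 4-pyridyl member, -6.5 kcal/mol.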